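`C/[CH:2]=[CH:8]\[CH:4]=[O:7].C/[CH:9]=[CH:5]\c1ccco1`

Two bonds have to be made in this step, C2-C9 and O7-C5, and none is broken outright, as you can see from the reaction as drawn: `C/[CH:2]=[CH:8]\[CH:4]=[O:7].C/[CH:9]=[CH:5]\c1ccco1>>C[C@H:2]1[CH:8]=[CH:4][O:7][C@H:5](c2ccco2)[C@@H:9]1C`. The step drawn here, read from left to right, is a hetero-Diels-Alder reaction of a heterodiene with an alkene.

Let us read the structures atom by atom. On the left you have `C/[CH:2]=[CH:8]\[CH:4]=[O:7]`: C2 carries a methyl group and is double-bonded to C8, C8 is singly bonded to C4, and C4 is double-bonded to O7. Beside it stands `C/[CH:9]=[CH:5]\c1ccco1`: C9 carries a methyl group and is double-bonded to C5, and C5 carries a furan ring. Now count what else has to change. C2-C8 drops to a single bond. C4-O7 drops to a single bond. C9-C5 drops to a single bond. C8-C4 rises to a double bond. On the right you find `C[C@H:9]1[C@@H:5](c2ccco2)[O:7][CH:4]=[CH:8][C@@H:2]1C`, with a ring of six atoms: go round it and you meet C2, C8, C4, O7, C5 and C9, and then C2 again. The methyl groups stay on C2 and C9, and the furan ring stays on C5, which is now bonded to O7. The transition state on this path is endo, with the methyl group as the reference.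

You have the atoms, so you can start walking from the reactant end. You need two conventions for the walk. For the energies, energies are given in electronic energy at B3LYP-D3(BJ)/def2-SVP in the gas phase and a barrier is counted from the complex of the two partners, unless something else is named. For the bonds, bond orders are Wiberg bond orders in the IAO basis and charges are IAO charges.

Where does the transition state lie? In the calculation, the transition state comes at 37% of the stretch of the path in which the bonds change. Look at C2-C9 and O7-C5 there: at 37% of the stretch of the path in which the bonds change, the electronic energy at B3LYP-D3(BJ)/def2-SVP in the gas phase is 26.6 kcal/mol above the complex of the two partners, with C2-C9 at 1.94 Å (bond order 0.53), O7-C5 at 2.43 Å (0.17). How high does that point stand? The climb comes out as a 26.6 kcal/mol barrier in electronic energy above the complex of the two partners at B3LYP-D3(BJ)/def2-SVP in the gas phase. A second calculation places beside it a 32.3 kcal/mol barrier in electronic energy above the complex of the two partners at ωB97M-V/def2-TZVP//B3LYP-D3(BJ)/def2-SVP in the gas phase. Is the transition state early or late, then? Early or late is judged here by the bond orders: on average the two forming bonds have come 37% of their way at the transition state (early under 40%, late over 60%), which makes it early; the place on the way, in per cent of the stretch, is a second measure.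

Do the two new bonds change together or one after the other? Along the path O7-C5 lags behind C2-C9. Put the two bonds side by side: C2-C9 reaches half of its change at 35% of the stretch of the path in which the bonds change, and O7-C5 reaches half of its change at 67% of that stretch. The path runs in one stage.

Now look again at C2-C9 and O7-C5: at 96% of the stretch of the path in which the bonds change, the electronic energy at B3LYP-D3(BJ)/def2-SVP in the gas phase is 0.0 kcal/mol above the complex of the two partners, with C2-C9 at 1.56 Å (bond order 0.96), O7-C5 at 1.61 Å (0.80). The point at 96% of that stretch is not the path's end: its energy stands 16.5 kcal/mol above the minimum at the product end of the path. The calculation gives a reaction energy that comes to -16.5 kcal/mol in electronic energy between the minima at the two ends of the path at B3LYP-D3(BJ)/def2-SVP in the gas phase.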